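`C1CC1[C:3](C1CC1)=[S+:7][O-:9].FC(F)(F)[C:8]#[CH:6]`

Two cyclopropyl groups sit on C3 of the sulfine `C1CC1[C:3](C1CC1)=[S+:7][O-:9]`, where C3 is double-bonded to S7. S7 carries a formal positive charge, and O9, single-bonded to S7, carries a formal negative charge. In the alkyne `FC(F)(F)[C:8]#[CH:6]`, a trifluoromethyl group sits on C8 and a hydrogen on C6, and these two carbons share a triple bond. The product as drawn is `FC(F)(F)[C:8]1=[CH:6][O:9][S:7][C:3]1(C1CC1)C1CC1`, a ring of five atoms with no formal charges. The step drawn here, read from left to right, is a 1,3-dipolar cycloaddition of a sulfine (a thiocarbonyl oxide) to an alkyne.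

Two bonds form. C3-C8 joins the carbon bearing the two cyclopropyl groups to the carbon bearing the trifluoromethyl group, and O9-C6 joins the oxygen of the sulfine to the alkyne carbon bearing the hydrogen. No bond breaks outright in the drawing. C3-S7 drops to a single bond, and C8-C6, a triple bond in the alkyne, is a double bond in the product. In the product, C3 has four single bonds: to S7, to C8 and to one carbon of each cyclopropyl group. C8 bears the trifluoromethyl group and has single bonds to that group and to C3 beside its double bond to C6. C6 bears the hydrogen and is single-bonded to O9. S7 has two single bonds, to C3 and O9, and the oxygen is now bonded to both S7 and C6.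

Both levels are run on one set of geometries, from B3LYP-D3(BJ)/def2-SVP; all energies are electronic energies in the gas phase; by reaction energy is meant the difference between the separate, relaxed molecules of the two sides. The reaction energy of this step is -57.9 kcal/mol at B3LYP/def2-SVP, -67.3 kcal/mol at B3LYP-D3(BJ)/def2-SVP: a shift of -9.4 kcal/mol. In this class, with 679 steps counted, the median shift is -8.7 kcal/mol and eight of ten fall between -10.6 kcal/mol and -6.5 kcal/mol; this step is among those counted and lies inside that span. For a further step of this class, take 8.7 kcal/mol off the value at B3LYP/def2-SVP, and the result estimates that step's reaction energy at B3LYP-D3(BJ)/def2-SVP, allowing 2.2 kcal/mol (how far that span reaches from its median); it is the shift's spread that the margin measures: how near either level comes to the true value is another matter. Applied to this step, the rule turns -57.9 kcal/mol into -66.6 kcal/mol (less 8.7 kcal/mol), where B3LYP-D3(BJ)/def2-SVP gives -67.3 kcal/mol, 0.7 kcal/mol away, inside the margin. A basis as small as def2-SVP describes oxidised sulfur poorly. B3LYP-D3(BJ)/def2-SVP puts this step's reaction energy too low: on the same geometries ωB97M-V/def2-TZVP gives -55.8 kcal/mol.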